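Student: Which bonds change when this molecule closes up, and what should I make of its barrier?

Tutor: Begin with the drawing, `COC/[C:1]([CH-:4][N+:5]#[C:3]C)=[N:7]\C>>COC[c:1]1[cH:4][n:5][c:3](C)[n:7]1C`, and read off what sits on each reacting atom.

As drawn, from left to right, this step is a ring closure of a C-imidoyl nitrile ylide to an imidazole.

The open chain runs from C3 through N5 and C4 to C1 and ends at N7. C3 bears a methyl group and is triple-bonded to N5, which carries the formal positive charge. C4 has one hydrogen, carries the formal negative charge and is joined to C1 by a single bond. C1 bears the methoxymethyl group and is double-bonded to N7, and N7 bears a methyl group. The new bond C3-N7 forms between the two ends of that chain. The product has a ring of five atoms: C1, C4, N5, C3 and N7. C1-N7 drops to a single bond, and C4-C1 rises to a double bond. C3-N5 is drawn as a triple bond in the reactant and as a double bond in the product. The product is drawn with no formal charges.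

A solvent model enters by single points alone, on the geometries optimised in the gas phase; the level is B3LYP-D3(BJ)/def2-SVP throughout, and the kind of energy is electronic; a barrier is counted from the reactant at its lowest located minimum.

This step's barrier stands at 1.5 kcal/mol in the gas phase and at 2.6 kcal/mol in a conductor-like polarizable continuum model of acetonitrile; the shift with the change of medium is +1.1 kcal/mol.

Taking the 64 counted steps of the class together, the shifts centre on a median of +0.9 kcal/mol, with eight of ten inside +0.4 kcal/mol to +1.3 kcal/mol; this step is one of the counted; it lies within that span.

Should a further step of the class come up, the barrier in the gas phase plus 0.9 kcal/mol serves as the estimate of the one in the conductor-like model of acetonitrile; that estimate has a margin of 0.5 kcal/mol, the farthest that the span runs from its median; no error of a continuum model is in that margin, only the spread of the shift; the margin of this class is larger than half of its median shift (0.5 kcal/mol against 0.9 kcal/mol): in eight of ten counted steps the barrier shifts the same way, by +0.4 kcal/mol at one end and +1.3 kcal/mol at the other.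

This step's barrier by the rule is 1.5 kcal/mol plus 0.9 kcal/mol, which is 2.4 kcal/mol; in the conductor-like model of acetonitrile the calculation finds 2.6 kcal/mol, and that leaves 0.2 kcal/mol, inside the margin; the barrier in the gas phase, left as it is, lies 1.1 kcal/mol from the value computed in the conductor-like model of acetonitrile.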